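`O=S(=O)(Nc1cc[n:5]cc1Sc1ccccc1)C(F)(F)F.[CH3:6][Cl:2]`

My two bonds are N5-C6, to be made, and C6-Cl2, to be broken, and I read them off `O=S(=O)(Nc1cc[n:5]cc1Sc1ccccc1)C(F)(F)F.[CH3:6][Cl:2]>>O=S(=O)(Nc1cc[n+:5]([CH3:6])cc1Sc1ccccc1)C(F)(F)F.[Cl-:2]`. In the reactants N5 is neutral and bonded only to its two ring neighbours. C6 holds three hydrogens and Cl2. In the products N5 bears a formal positive charge, C6 is bonded to N5, and Cl2 is a chloride anion. Two neutral molecules stand on the left, two ions on the right. This is a halide displacement at carbon by the ring nitrogen of a pyridine-type heteroarene.

Now I ask how high the barrier is. One saddle point can carry several numbers, all correct. Which kind of energy do I quote? From what do I count? How far apart do the numbers lie?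

I commit to one setting and write down the measure is electronic energy in the gas phase, the zero the separated molecules, unless said otherwise. A neural network potential, OrbMol v2, supplied both geometries and energies. The step has a barrier of 34.9 kcal/mol, in electronic energy, above the separated molecules. Only one starting conformer was followed.

That is my anchor. Next I go from bare electronic energy to free energy, with its treatment of low modes. In that treatment each vibration's entropy lies between that of a harmonic oscillator and that of a free rotor, the softer the vibration the closer to the rotor, while zero-point energy and enthalpy stay harmonic. The barrier, counted from the separated molecules, rises by 12.5 kcal/mol when free energy (298 K, 1 atm, low modes after Grimme) takes the place of electronic energy. Most of that rise is the price of joining two freely moving molecules into one. The step then has a barrier of 47.4 kcal/mol, in free energy, above the separated molecules.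

Now the count itself. Separated molecules are one zero. Is there a second one? There is, and I put it beside the first. Counted from the complex of the two partners the barrier in electronic energy is 3.7 kcal/mol higher than counted from the separated molecules. The same saddle point carries a barrier of 38.6 kcal/mol, in electronic energy, above the complex of the two partners. Once more I swap the kind of energy, and I write down a barrier of 39.3 kcal/mol, in free energy, above the complex of the two partners. The potential learned to reproduce ωB97M-V/def2-TZVPD energies and forces.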